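`N#C[C:7]#[N+:3][O-:5].C[C:2](c1ccc(OC(F)(F)F)cc1)=[S:8]`

One group differs between these two reactions, and nothing else: the substituent on C7 is a cyano group in one partner, `N#CC#[N+][O-]`, and a trifluoromethyl group in the other, `[O-][N+]#CC(F)(F)F`. Both meet the same thioketone, `CC(=S)c1ccc(OC(F)(F)F)cc1`. The cyano member is drawn as `N#C[C:7]#[N+:3][O-:5].C[C:2](c1ccc(OC(F)(F)F)cc1)=[S:8]>>C[C@:2]1(c2ccc(OC(F)(F)F)cc2)[O:5][N:3]=[C:7](C#N)[S:8]1`, and the trifluoromethyl member as `FC(F)(F)[C:7]#[N+:3][O-:5].C[C:2](c1ccc(OC(F)(F)F)cc1)=[S:8]>>C[C@:2]1(c2ccc(OC(F)(F)F)cc2)[O:5][N:3]=[C:7](C(F)(F)F)[S:8]1`. In each, C7-S8 forms and O5-C2 forms, while S8-C2 drops to a single bond and N3-C7 drops from a triple to a double bond. The drawn product has a ring of five atoms: C2, O5, N3, C7 and S8. The varied group stands directly on C7, an atom that gains a bond.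

A sceptic wants several things settled before saying anything about this swap. Does it touch the barrier at all, and by how much? Does it reach only the bond at C7, or O5-C2 as well? Does it alter where the path ends?

Energies come first. Here the level is ωB97M-V/def2-TZVP//B3LYP-D3(BJ)/def2-SVP in the gas phase, energies are told in electronic energy and a barrier is measured from the complex of the two partners, save where something else is named. For the height of the step, from the trifluoromethyl member to the cyano member the barrier in electronic energy above the complex of the two partners at ωB97M-V/def2-TZVP//B3LYP-D3(BJ)/def2-SVP in the gas phase goes up by 1.7 kcal/mol, from 10.9 kcal/mol to 12.6 kcal/mol.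

A barrier alone leaves the saddle points unexamined, and describing them takes a definition: by bond order is meant the Wiberg bond order in the IAO basis, by charge the IAO charge, at B3LYP-D3(BJ)/def2-SVP. Where on the path do they lie? The transition state is early in both members.

C7 carries the change. The bond to examine now is C7-S8, beside O5-C2. Which of the two has come further in each member? At the transition state of the trifluoromethyl member, C7-S8 is further along than O5-C2. Likewise, at the transition state of the cyano member, O5-C2 is less advanced than C7-S8. How evenly do the two bonds change? The synchronicity at the transition state of the trifluoromethyl member, 0.56, is smaller than that at the transition state of the cyano member, 0.65. What about the overall progress of the forming bonds and the charges at their other ends? The two members are about the same in the mean share of their change in bond order that the two forming bonds have made, the charge on S8 and the charge on C2, all at the transition state.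

That leaves the atoms of the partner that carries the group. What charge sits on C7? The charge on C7 at the transition state of the cyano member, -0.03 e, is more positive than that at the transition state of the trifluoromethyl member, -0.08 e. And on O5? The charge on O5 at the transition state of the cyano member, -0.28 e, is more positive than that at the transition state of the trifluoromethyl member, -0.31 e.

Where does each path end? The reaction energy in electronic energy between the minima at the two ends of the path at ωB97M-V/def2-TZVP//B3LYP-D3(BJ)/def2-SVP in the gas phase for the cyano member, -38.8 kcal/mol, is higher than that for the trifluoromethyl member, -43.4 kcal/mol.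

One last check concerns the method behind the barriers. The cyano member has a barrier for the cyano member of 10.5 kcal/mol in electronic energy above the complex of the two partners at B3LYP-D3(BJ)/def2-SVP in the gas phase. The trifluoromethyl member has a barrier for the trifluoromethyl member of 7.6 kcal/mol in electronic energy above the complex of the two partners at B3LYP-D3(BJ)/def2-SVP in the gas phase.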